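Note to self, on this one step: `c1c([N+]([O-])=O)cccc1Cn1cnc2c1n[c:6]([Cl:2])nc2N(C)C.[O-:8][c:3]1ccccc1>>[N+]([O-])(c1cccc(c1)Cn1c2c(nc1)c(n[c:6]([O:8][c:3]1ccccc1)n2)N(C)C)=O.[Cl-:2]`.

The forecaster's first thought on seeing these structures: one concerted event should do it, with no stable tetrahedral intermediate. The drawing shows an attack of an anion on an aromatic carbon that bears a halogen. As drawn, O8 sits on C3 of the phenoxide and bears the formal negative charge, while C6 is a ring carbon bearing Cl2. C6-O8 forms and C6-Cl2 breaks. In the product O8 is bonded to both C3 and C6. A methylene link joins the five-membered ring of the substrate to the nitrophenyl ring.

The forecaster reasoned that the two flanking ring nitrogens would activate C6 by taking up negative charge. It thought the dimethylamino group would work against this by pushing electron density into the same ring. The fused imidazole ring was thought to be fairly electron-rich as well. The forecaster judged that the nitrobenzyl group would offer little direct activation, since its methylene link should insulate it. The forecaster expected that group to help bind the anion to the substrate, and that should slightly raise the barrier. The forecaster reasoned that a delocalized phenoxide should be a rather weak nucleophile. It reasoned that chloride would be the more stable anion, and that charge transfer to it should be favourable. It assumed the entropy loss at a tight transition state would be small, since the partners should be bound together beforehand. It concluded that well-bound partners and a deactivated ring should weigh on the barrier. For the transition state the forecaster pictured a clearly stretched carbon-chlorine bond. The forming carbon-oxygen bond should be long there as well.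

On to the calculation. Geometries and energies were produced by the neural network potential OrbMol v2. As for energies, barriers count from the partners' complex, in gas-phase free energy (Grimme's treatment of low modes, 298 K, 1 atm).

The step comes with a -17.7 kcal/mol reaction energy, from start to end of the path, the products lying together as one complex. The calculation arrives at a barrier of 18.8 kcal/mol. The blind forecast of 16.0 kcal/mol for the barrier lies 2.8 kcal/mol under the calculated value. The start is one located arrangement of the partners, in one conformer, which need not be the lowest.

Now the bonds themselves. GFN2-xTB yielded charges and Wiberg bond orders. The saddle point carries a C6-Cl2 bond order of 0.87 at the saddle, a C6-O8 bond order of 0.59 and a C3-O8 bond order of 1.13.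

Lengths next, beginning with the bond to chlorine. The substrate shows a C6-Cl2 separation of 1.75 Å at the reactant end. Against that stands C6-Cl2 measuring 1.81 Å at the transition state. The guess of 2.05 Å for C6-Cl2 is 0.24 Å longer than the calculated value.

Last, the bond to oxygen. The product has a C6-O8 distance of 1.36 Å at the end of the path. Beside it stands C6-O8 measuring 1.69 Å in the transition state. The forecast of 1.85 Å for C6-O8 is 0.16 Å longer than the calculated value. The potential imitates ωB97M-V/def2-TZVPD. To agree with DFT on steps of this kind, the energy of the saddle point was lowered by three tenths of a kcal/mol.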